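Student: What goes on in these two reactions, bond by bond, and what does the calculation make of each?

Tutor: The first reaction is `[H]/[N:6]=[C:11](/C=C)[CH:9](O)[CH2:3][NH2:1]>>C=C/[C:11]([NH2:6])=[CH:9]\O.[NH:1]=[CH2:3]`, and the second reaction is `C=[C:5]([O:10][C:12](N)=O)[O:7]N>>N[O:7][C:12](N)=O.C=[C:5]=[O:10]`. Keep the labels in view; we will walk along them atom by atom.

Begin with the first reaction and read what goes in from one end of the chain to the other. The molecule is `[H]/[N:6]=[C:11](/C=C)[CH:9](O)[CH2:3][NH2:1]`. At one end stands the amino nitrogen N1, which carries H1 and one further hydrogen. N1 is bonded to the methylene carbon C3. C3 is joined to C9, a carbon with one hydrogen and a hydroxyl group. C9 is joined to C11, the imine carbon, which also carries a vinyl group. C11 is double-bonded to N6, the imine nitrogen, and N6 bears one hydrogen of its own. So one short chain holds an amine, an alcohol and an imine, with a vinyl group on the imine carbon.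

Now watch H1. N1-H1 breaks, and N6-H1 forms: this hydrogen crosses from the amino nitrogen to the imine nitrogen. In the same step C9-C3 breaks, and the chain comes apart into two pieces. C3-N1 rises to a double bond. C9-C11 rises to a double bond. C11-N6 drops to a single bond. At the transition state the reacting atoms, H1, N1, C3, C9, C11 and N6, form a ring of six atoms.

Where there was one molecule, there are now two, and it is a good habit to tick off every heavy atom on the right. One piece is `C=C/[C:11]([NH2:6])=[CH:9]\O`. N6 is now an amino group on C11, and C11 is double-bonded to C9. C9 keeps its hydroxyl group, and that end of the product is an enol. The vinyl group stays on C11. The other piece is `[NH:1]=[CH2:3]`, an imine of one carbon and one nitrogen, built from C3 and N1. Count the hydrogens on the two nitrogens as well: N1 starts with two and ends with one, N6 starts with one and ends with two, and C3 keeps both of its own. What is there at the end that was not there at the start? Two new double bonds, one between C3 and N1 and one between C9 and C11, and an amino group in place of the imine on C11.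

All barriers here stand at ωB97M-V/def2-TZVP on geometries from B3LYP-D3(BJ)/def2-SVP in the gas phase; each barrier is counted from the minimum at the reactant end of the path. Zero-point and thermal terms come from a frequency calculation at B3LYP-D3(BJ)/def2-SVP, at 298.15 K. The first reaction's barrier in kcal/mol: electronic energy 49.3; with zero-point energy 45.3; enthalpy 44.9; free energy (harmonic, 1 atm) 46.3; free energy (low modes after Grimme, 1 M) 45.8.

Now the second reaction, which starts from a molecule of another build. It is `C=[C:5]([O:10][C:12](N)=O)[O:7]N`. In the centre stands C5, a carbon that carries a methylene end through a double bond and two oxygens through single bonds. O7 carries an amino group, a nitrogen bonded straight to oxygen. O10 links C5 to C12, and C12 is a carbonyl carbon with an amino group of its own, so a carbamoyl group hangs on O10. The whole molecule is an alkene with two oxygens on one carbon.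

Here C12-O10 breaks and C12-O7 forms: the carbamoyl group passes from O10 to O7, across C5. In the same step C5-O7 breaks, and C5-O10 rises to a double bond. At the transition state the reacting atoms C5, O7, C12 and O10 form a ring of four atoms. No hydrogen changes partner; the methylene end and both amino groups keep theirs.

Again one molecule gives two, and again we tick off the atoms. The piece `N[O:7][C:12](N)=O` has the carbamoyl group on O7, and O7 still carries its amino group. C12 has three neighbours on both sides of the arrow, with O7 in the place of O10. The other piece, `C=[C:5]=[O:10]`, is ketene: the methylene end, C5 and O10 in a row, with C5 double-bonded on both sides. C5 starts with three neighbours and ends with two. New at the end are the link between C12 and O7 and the double bond between C5 and O10.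

The barrier of the second reaction, kind by kind, in kcal/mol: 44.7 (electronic energy), 43.1 (with zero-point energy), 42.7 (enthalpy), 44.4 (free energy, harmonic, 1 atm), 43.9 (free energy, low modes after Grimme, 1 M).

Each of the two drawings has one molecule on its left side.

Moving the standard state from 1 atm to 1 M leaves both free-energy barriers as they are: in each reaction one species goes in and one saddle point comes out. Apart from the standard state, the last step moves the first reaction's barrier by -0.5 and the second's by -0.5 kcal/mol: the low modes' treatment after Grimme.

Lay the two drawings next to each other and read them with the same eye. Neither reactant holds a ring as drawn, and each comes apart into two molecules. Each also passes something from one atom to another: in the first reaction a lone hydrogen crosses the chain, in the second reaction a whole carbamoyl group crosses a central carbon. The first reaction ends with a new carbon-nitrogen double bond in its imine, the second reaction with a new carbon-oxygen double bond in its ketene. The bonds that break are of different sorts: a carbon-carbon bond and a bond to hydrogen in the first reaction, two carbon-oxygen bonds in the second reaction. The reacting atoms form a ring of six atoms at the transition state of the first reaction and a ring of four atoms at the transition state of the second reaction.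

Set side by side, in the first reaction a hydrogen is among the atoms whose bonds form or break, in the second reaction none is; both start from one molecule and end as more than one; the two are paired because their electronic barriers lie within 5.0 kcal/mol, their heavy atoms within three, they share no molecule and are not of one class. In electronic energy the first reaction's barrier is the higher by 4.6 kcal/mol, in free energy (low modes after Grimme, 1 M) by 1.9 kcal/mol: the gap has shrunk by 2.7 kcal/mol. Zero-point energy gives -2.4, the step to enthalpy 0.0, the step to free energy -0.3 and the last step 0.0 kcal/mol to the first reaction's barrier less the second's: in sum -2.7 kcal/mol, from +4.6 kcal/mol in electronic energy to +1.9 kcal/mol in free energy (low modes after Grimme, 1 M); a plus raises the first reaction's barrier against the second's. No other step moves the gap as far as zero-point energy does; that step leads in 81 of every 100 pairs of this kind (a hydrogen at the changing bonds in one reaction alone; both from one molecule to more than one) drawn as this one is, computed alike, in which one step leads at all. Zero-point energy shifts the first reaction's barrier by -4.0 and the second reaction's by -1.6 kcal/mol; 2.4 kcal/mol lies between the two steps, and the lower one is the first reaction's.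

N1-H1 is a bond that breaks, and it stands on the amino group at the open end of the chain, next to the methylene carbon C3.

The first reaction has ten modes above 2,500 cm-1 in the reactant and nine at the saddle point; the second has six and six; in both the first count equals the number of bonds to hydrogen atoms; N1-H1, the one bond to hydrogen that breaks in the first reaction, stands beside one such mode that is missing at its saddle point; the second reaction has no bond to hydrogen that breaks and keeps every such mode. Taking the bonds to hydrogen in the two drawings apart from everything else, the modes above 2,500 cm-1 move the first reaction's barrier by -4.7 and the second's by -0.2 kcal/mol: the first reaction's part is the lower by 4.5 kcal/mol; all other modes together move the first's by +0.7 and the second's by -1.4 kcal/mol. With the moving hydrogen of our pair drawn in the first reaction, the zero-point step is the lower where a hydrogen is among the atoms whose bonds form or break, as in 82 of 100 pairs of this kind; here every pair of the kind is counted, whichever step leads, and only the two zero-point steps are compared. Stretches of bonds to hydrogen make up the modes above 2,500 cm-1; the first reaction's saddle point has one such stretch fewer than the reactant, that of the bond to hydrogen that breaks, and that stretch's zero-point energy comes off the barrier; of the 4.5 kcal/mol that the modes above 2,500 cm-1 put between the two zero-point steps, all other modes together take back 2.1 kcal/mol.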